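The forecaster saw the structures and the list of bonds that change: `O[CH2:9]/[N:6]=[CH:1]\[CH3:8]>>O[CH:9]=[N+:6]=[CH-:1].[CH4:8]`. No energy, distance or bond order from the calculation had reached it.

What do the structures say? In the reactant, C9 bears a hydroxyl group and is joined to N6. N6 is double-bonded to C1, and C1 bears the methyl carbon C8. On the right stand methane and a chain of C9, N6 and C1, with a positive formal charge on N6 and a negative one on C1. So C9-H9 breaks, C8-H9 forms, C8-C1 breaks and C9-N6 rises to a double bond, all in the one step.

What sort of step did that suggest? The forecaster reasoned that H9 would migrate through a cyclic arrangement to C8 as methane leaves. It reasoned that the accepting site would be a carbon being cut off from C1, and it judged that this would cost more than delivery to an alkene terminus. The forecaster argued that the step should pay for the carbon-carbon cleavage and for the creation of the charge-separated product, and that the barrier should carry both costs.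

Where on the path should the saddle point lie? The forecaster expected the product to be far less stable than the starting imine. It concluded that the transition state should sit late, with C8-C1 largely broken. It expected H9 to stand nearly symmetric between C9 and C8, slightly nearer to C9.

Now the energies. What follows is electronic energy at ωB97M-V/def2-TZVP on geometries from B3LYP-D3(BJ)/def2-SVP in the gas phase wherever nothing else is named, with each barrier counted from the minimum at the reactant end of the path.

The balance of the step is a reaction energy in electronic energy between the minima at the two ends of the path at ωB97M-V/def2-TZVP//B3LYP-D3(BJ)/def2-SVP in the gas phase that comes to 48.5 kcal/mol. The climb comes out as a barrier in electronic energy above the minimum at the reactant end of the path at ωB97M-V/def2-TZVP//B3LYP-D3(BJ)/def2-SVP in the gas phase that comes to 94.3 kcal/mol. The blind forecast of 65.0 kcal/mol for the barrier in electronic energy above the minimum at the reactant end of the path at ωB97M-V/def2-TZVP//B3LYP-D3(BJ)/def2-SVP in the gas phase came out 29.3 kcal/mol too low.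

Which distances belong to the saddle point? The new bond to H9 comes in here. Beside a C8-H9 distance of 1.10 Å at the product end of the path the calculation sets a C8-H9 distance of 1.42 Å at the transition state. The forecast of 1.42 Å for C8-H9 came out exactly right, which counts as a hit.

The bond that H9 leaves is the next question. The optimised structure pairs a C9-H9 distance of 1.12 Å at the reactant end of the path with a C9-H9 distance of 1.34 Å at the transition state. The forecast of 1.38 Å for C9-H9 came out 0.04 Å too long, which counts as a hit.

The carbon-carbon bond under cleavage has its own pair of distances, a C8-C1 distance of 1.51 Å at the reactant end of the path and a C8-C1 distance of 2.43 Å at the transition state.

What motion carries the system across? The structure has a single imaginary frequency of 1342i cm-1. Of the stretching of the three forming and breaking bonds in the imaginary mode, C8-H9 makes up 53%. Of the stretching of the three forming and breaking bonds in the imaginary mode, C9-H9 makes up 47%. The carbon-carbon bond is the third of them: of the stretching of the three forming and breaking bonds in the imaginary mode, C8-C1 makes up 0%.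

The electrons come next, and a word on the scale is due. The charges are IAO charges and the bond orders are of Wiberg's kind, in the IAO basis, at B3LYP-D3(BJ)/def2-SVP.

C1 bears the negative formal charge of the drawn product. The calculation pairs a charge of 0.04 e on C1 at the reactant end of the path with a charge of -0.10 e on C1 at the transition state. C8 ends up in methane, and its pair of values is a charge of -0.43 e on C8 at the reactant end of the path and a charge of -0.51 e on C8 at the transition state.

How far have the bonds come at the saddle point? The computed structure has a bond order of 0.47 for C8-H9 and a bond order of 1.12 for C9-N6. At the transition state, C8-C1 is further along than C9-H9, because the bond order of C8-C1 at the transition state, 0.36, is smaller than that of C9-H9, 0.49. C8-C1 has covered 66% of the way to its product bond order at the transition state, and the three forming and breaking bonds have made 54% of their change in bond order on average. Along the path the bonds change in one stage. The blind forecast that the transition state would be late does not hold: the saddle point is central.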